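Look first at the bonds that change around the metal: `[Pd+:3]<-1(<-[P:6](C)(c2ccccc2[P:5]1(C)C)C)[C@H:2](C(=O)OC)[CH2:4]c1cccc(c1C(OCN1S(N([C@@H](C1=O)CCC)C)(=O)=O)=O)Cl>>[PdH+:3]<-1<-2(<-[CH:4](=[CH:2]2C(OC)=O)c2c(C(=O)OCN3S(=O)(=O)N([C@@H](C3=O)CCC)C)c(Cl)ccc2)<-[P:6](c2c([P:5]1(C)C)cccc2)(C)C`

In the drawing Pd3-H4 forms while C4-H4 breaks; C4 joins Pd3 as part of the bound alkene. What happens here is a beta-hydride elimination at cationic palladium. At the start Pd3 bears bis(dimethylphosphino)benzene. P5 and P6 close a five-membered ring with Pd3. Beside that chelate, the metal carries one carbon chain: C2 bears a methyl ester, and C4 bears a benzene ring. That ring has an ester next to its link to C4 and a chlorine beside the ester. The ester's side arm runs through a methylene to a five-membered ring of sulfur, two nitrogens and two carbons, with a methyl on one nitrogen and a propyl on the ring carbon. The drawing omits it, but at the start H4 and C4 are already held by Pd3, an agostic contact. Both energies and geometries stem from a neural network potential, OrbMol v2. The system is a cation with one charge, taken without a counterion.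

The forecaster saw a note on the starting form, the drawing and the kind of step, and no number. It reasoned that the start was already far along the path, with no ligand to shed and no site to open, so only a short slide of H4 from C4 onto the metal remained and the barrier looked small. The cationic metal pulled on the weakened bond and the compact chelate with its methyl groups added little crowding, which helped the slide. Against that, it weighed the ester on C2, which strengthened the starting Pd3-C2 bond and left the new alkene a poor donor to a cationic centre. The aryl group on C4 offered some conjugation, yet it judged that the neighbouring ester and the side chain twisted the ring and limited that gain, and the new hydrogen on the metal sat opposite a phosphorus, a poor pairing. It concluded that the product lay uphill, though not far, as the alkene stayed on the metal and the palladium-hydrogen bond was strong. With the product so near the saddle, it placed the saddle late, just above the product, with Pd3-H4 almost complete and C4-H4 heavily stretched.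

Now the calculation, atom by atom. C4-H4 is 1.21 Å before the step and 1.71 Å at the saddle point. The forecast of 1.45 Å for C4-H4 in the transition state lay 0.26 Å too short. Pd3-H4 is 1.59 Å at the saddle point and 1.58 Å after the step. On Pd3-H4 in the transition state the forecaster offered 1.62 Å, which is 0.03 Å too long. The rest of the metal's shell follows. Before the step Pd3-C4 is 2.31 Å, at the saddle point 2.26 Å. Pd3-C2 runs from 2.06 Å before the step to 2.15 Å at the transition state and to 2.25 Å after the step. C2-C4 measures 1.41 Å in the transition structure, against 1.49 Å before the step and 1.38 Å after the step. Pd3-P6 moves from 2.25 Å through 2.31 Å at the transition state to 2.34 Å, and Pd3-P5 moves from 2.32 Å through 2.27 Å at the saddle to 2.23 Å. The bound alkene ends with its two groups on opposite sides of the double bond. On Pd3, C2 lies opposite P5 at the start and the former H4 opposite P6 at the end, and no rearranged form was computed.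

OrbMol v2 approximates ωB97M-V/def2-TZVPD, and a small network taught at that level on like steps corrected the electronic energies. Here is the energy ladder on that footing. Barriers start from the starting minimum, as gas-phase electronic energy. This step carries a barrier that comes to 4.2 kcal/mol. The barrier belongs to a single initial conformer. For the barrier the forecast was 7.5 kcal/mol, 3.3 kcal/mol too high. The second minimum sits 2.4 kcal/mol above the first. The guess for the end minus the start, 5.5 kcal/mol, ended up 3.1 kcal/mol too high. One barrier of the step, forward or back, is near the error of the method. The electronic energies include no zero-point energy, and a hydrogen moves in this step.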